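Which groups sit on or next to the reacting atoms? The step as drawn is `C[C:7]1=[C:5](Cl)[CH2:6][N:4]=[N:3][CH2:2]1>>C[C:7]([C:5](Cl)=[CH2:6])=[CH2:2].[N:4]#[N:3]`. As drawn, from left to right, this step is a retro-Diels-Alder loss of dinitrogen from a 3,6-dihydropyridazine to a diene.

What does the reactant carry? The molecule `C[C:7]1=[C:5](Cl)[CH2:6][N:4]=[N:3][CH2:2]1` is a ring of six atoms. Going round it, C2 is joined to N3, N3 to N4, N4 to C6, C6 to C5, C5 to C7, and C7 back to C2. The ring holds two double bonds as drawn, N3-N4 and C5-C7. A chlorine atom sits on C5 and a methyl group on C7. C2 and C6 are methylene carbons, each with two hydrogens, and each is bonded to one ring nitrogen. The nitrogens N3 and N4 carry no substituent. The chlorine-bearing C5 is therefore the neighbour of C6, and the methyl-bearing C7 the neighbour of C2.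

Which bonds break? Two carbon-nitrogen bonds are lost: C6-N4 breaks and C2-N3 breaks. The drawn structures show no bond between atoms that were unconnected in the reactant.

What happens to the bonds that remain? C6-C5 rises to a double bond. C7-C2 rises to a double bond. C5-C7 drops to a single bond. N3-N4 rises to a triple bond.

What comes out? The ring is gone, and two molecules stand in its place: `N#N`, and the open-chain diene `[CH2:2]=[C:7](C)[C:5](=[CH2:6])Cl`. In the diene, C2 and C6 are terminal methylene carbons that bear no nitrogen.

Geometries from B3LYP-D3(BJ)/def2-SVP; on them electronic energies in the gas phase, barriers from the reactant at its lowest located minimum. From B3LYP-D3(BJ)/def2-SVP to B3LYP-D3(BJ)/def2-TZVP this step's barrier goes from 11.5 kcal/mol to 9.8 kcal/mol: by -1.7 kcal/mol. Over 326 steps of the class, computed alike, that change has a median of -1.7 kcal/mol; its middle eight tenths run from -2.0 kcal/mol to -1.2 kcal/mol: this step lies inside that span. Add the class's median to a barrier at B3LYP-D3(BJ)/def2-SVP: in eight of ten or more of these steps the sum lay within 0.5 kcal/mol of the barrier at B3LYP-D3(BJ)/def2-TZVP; on a next step of the class allow for as much. Held against this step: the sum, 9.8 kcal/mol, lies 0.0 kcal/mol from the barrier at B3LYP-D3(BJ)/def2-TZVP, 9.8 kcal/mol: inside the allowance.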